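`Clc1ccc([C:7](c2ccc(Cl)cc2)=[O+:2][O-:5])cc1.[OH2:3]>>Clc1ccc([C:7](c2ccc(Cl)cc2)([O:2][OH:5])[OH:3])cc1`

`Fc1cccc([C:7](c2cccc(F)c2)=[O+:2][O-:5])c1.[OH2:3]>>Fc1cccc([C:7](c2cccc(F)c2)([O:2][OH:5])[OH:3])c1`

One class holds both reactions shown: taken from left to right as drawn, either one is an addition of the O-H bond of a single water or alcohol molecule across a carbonyl oxide, computed in the gas phase.

Both reactions have the same named atoms: C7, O2, O5, O3 and H3. The left-hand side of each holds two molecules. One is a carbonyl oxide, in which C7 carries a double bond to O2, O2 is bonded to O5, and the formal charges are positive on O2 and negative on O5. The other is a water molecule, whose O3 bears H3 and one unnamed hydrogen. The right-hand side of each holds one neutral molecule, in which C7 bears a hydroxyl group through O3 and a hydroperoxy group, the chain from O2 through O5 to H3. Two bonds form, C7-O3 and O5-H3. The O3-H3 bond breaks, and C7-O2 drops to a single bond. The formal charges on O2 and O5 are gone on the right-hand side. The one group changed from member to member is the group on C7, present twice in each molecule: the 4-chlorophenyl member has two 4-chlorophenyl groups there, the 3-fluorophenyl member two 3-fluorophenyl groups. On both sides of each reaction, these groups are attached directly to C7, an atom whose bonds change, through a ring carbon. The chlorine stands para to that ring carbon, the fluorine meta to it, and neither halogen is bonded to an atom whose bonds change.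

For both members the reaction energy is taken between the separate, relaxed molecules of the two sides, right-hand side less left-hand side; the four reaction energies are electronic energies, computed for the gas phase; reaction energies are ranked with their signs, the more negative being the lower, and not ranked at 1.0 kcal/mol or less apart; structures are not part of the comparison: reactants and products are those optimised at B3LYP-D3(BJ)/def2-SVP for both levels. At B3LYP-D3(BJ)/def2-SVP the 4-chlorophenyl member shows a reaction energy of -40.3 kcal/mol, the 3-fluorophenyl member one of -41.6 kcal/mol: the 3-fluorophenyl member is lower in reaction energy by 1.3 kcal/mol. The reaction energies at B3LYP-D3(BJ)/def2-TZVP are -31.2 kcal/mol (the 4-chlorophenyl member) and -32.3 kcal/mol (the 3-fluorophenyl member): the 3-fluorophenyl member is lower in reaction energy by 1.1 kcal/mol. Subtracting the 4-chlorophenyl member's reaction energy from the 3-fluorophenyl member's gives the energy of a formal exchange: the 3-fluorophenyl member's reaction forwards, the 4-chlorophenyl member's backwards. The shifts from B3LYP-D3(BJ)/def2-SVP to B3LYP-D3(BJ)/def2-TZVP are +9.1 kcal/mol (the 4-chlorophenyl member) and +9.3 kcal/mol (the 3-fluorophenyl member): the difference goes from -1.3 kcal/mol to -1.1 kcal/mol, a change of 0.2 kcal/mol. For 132 pairs from 95 reactions of the class, by size, reaction energies shift by 8.8 kcal/mol in the median and differences change by 1.0 kcal/mol; eight in ten differences change by no more than 1.8 kcal/mol; a lower member is named at B3LYP-D3(BJ)/def2-SVP in 87 pairs; at B3LYP-D3(BJ)/def2-TZVP that member stays lower in 76, gives way in none, and the call is too close in 11; this pair was itself counted. For one more pair from the class, take the difference at B3LYP-D3(BJ)/def2-TZVP to be its value at B3LYP-D3(BJ)/def2-SVP: within 1.8 kcal/mol of that value eight times out of ten; of the 87 ranked pairs the ranking survives in 76; single reaction energies are shifted at least twice as much, 8.8 kcal/mol against 1.0 kcal/mol in the median; whether either level is right in itself, these counts do not say. Held against that rule, this pair's difference changes by 0.2 kcal/mol, within the rule's 1.8 kcal/mol; at B3LYP-D3(BJ)/def2-SVP as at B3LYP-D3(BJ)/def2-TZVP, the lower reaction energy belongs to the 3-fluorophenyl member.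

How often such an estimate holds was counted on some computed cases of the class; for further cases it may hold less often.

B3LYP-D3(BJ)/def2-TZVP puts the reaction energies too high: on the same geometries ωB97M-V/def2-TZVP gives -42.8 kcal/mol for the 4-chlorophenyl member and -43.8 kcal/mol for the 3-fluorophenyl member.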